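I start with the drawing. `O=[C:5]1[CH2:6][CH2:2][C@@H:1]1c1ncco1` is a four-membered ring. C5 carries the carbonyl oxygen. C6 and C2 are methylene groups. C1 carries one hydrogen and an oxazole ring, attached through the ring carbon between nitrogen and oxygen. So the oxazole sits on a reacting atom, and that atom is bonded to the carbonyl carbon.

The step drawn here, read from left to right, is a [2+2] cycloreversion of a cyclobutanone to a ketene and an alkene.

I commit to the bookkeeping. C1-C5 breaks. C6-C2 breaks. C6-C5 rises to a double bond, which gives `C=C=O`. C2-C1 rises to a double bond, which gives `C=Cc1ncco1`.

What should the reaction energy look like? The forecaster reasoned that opening the four-membered ring would help. It thought that the conjugated alkene on the oxazole would help further. It argued that trading two sigma bonds for two pi bonds would work against this. Ketene was expected to be a reactive, unstable partner. The product side was expected to lie above the ring in electronic energy.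

And the climb? The forecaster reasoned that C1-C5 would be the weakest bond. It expected the oxazole to stabilise radical or charged character at C1. The barrier should then sit somewhat below that of the bare ring.

I need a convention before any energy. The level is ωB97M-V/def2-TZVP//B3LYP-D3(BJ)/def2-SVP in the gas phase and the energies are given in electronic energy, unless something else is named; a barrier is counted from the reactant at its lowest located minimum.

The calculation gives this step a barrier in electronic energy above the reactant at its lowest located minimum at ωB97M-V/def2-TZVP//B3LYP-D3(BJ)/def2-SVP in the gas phase that comes to 53.6 kcal/mol. The blind forecast of 50.0 kcal/mol for the barrier in electronic energy above the reactant at its lowest located minimum at ωB97M-V/def2-TZVP//B3LYP-D3(BJ)/def2-SVP in the gas phase came out 3.6 kcal/mol too low.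

For the overall change I write down a 24.3 kcal/mol reaction energy in electronic energy between the separate, relaxed molecules of the two sides at ωB97M-V/def2-TZVP//B3LYP-D3(BJ)/def2-SVP in the gas phase. The blind forecast of 17.0 kcal/mol for the reaction energy in electronic energy between the separate, relaxed molecules of the two sides at ωB97M-V/def2-TZVP//B3LYP-D3(BJ)/def2-SVP in the gas phase came out 7.3 kcal/mol too low.

Back to the saddle point, one kind of energy at a time. Zero-point energy comes first, and I get a barrier in electronic energy with zero-point energy above the reactant at its lowest located minimum at ωB97M-V/def2-TZVP//B3LYP-D3(BJ)/def2-SVP in the gas phase that comes to 51.3 kcal/mol. Thermal terms come next, and enthalpy gives a barrier in enthalpy above the reactant at its lowest located minimum at ωB97M-V/def2-TZVP//B3LYP-D3(BJ)/def2-SVP in the gas phase that comes to 51.5 kcal/mol.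

The free energy of activation is the free-energy difference between the saddle point and the reactant, the quantity that enters a rate expression.

I take it in its plain form and find a barrier in free energy (harmonic, 1 atm) above the reactant at its lowest located minimum at ωB97M-V/def2-TZVP//B3LYP-D3(BJ)/def2-SVP in the gas phase that comes to 51.7 kcal/mol. Then I swap the treatment of the low modes, and I have a barrier in free energy (low modes after Grimme, 1 atm) above the reactant at its lowest located minimum at ωB97M-V/def2-TZVP//B3LYP-D3(BJ)/def2-SVP in the gas phase that comes to 51.3 kcal/mol. The standard state is my last stop. The harmonic treatment gives a barrier in free energy (harmonic, 1 M) above the reactant at its lowest located minimum at ωB97M-V/def2-TZVP//B3LYP-D3(BJ)/def2-SVP in the gas phase that comes to 51.7 kcal/mol. The other treatment of the low modes gives a barrier in free energy (low modes after Grimme, 1 M) above the reactant at its lowest located minimum at ωB97M-V/def2-TZVP//B3LYP-D3(BJ)/def2-SVP in the gas phase that comes to 51.3 kcal/mol.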